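In `C[C:1]#[N+:7][N-:4][C:5](c1cccc(C#N)c1)=[O:8]>>C[c:1]1[n:7][n:4][c:5](-c2cccc(C#N)c2)[o:8]1`, C1-O8 is the one bond that has to be made, and no bond has to be broken outright. The step drawn here, read from left to right, is a ring closure of an N-acyl nitrile imine to a 1,3,4-oxadiazole.

What do you have on the left? Read the chain from its methyl end. The methyl group sits on C1, C1 is joined by a triple bond to N7, N7 is joined by a single bond to N4, and N4 is joined by a single bond to C5. C5 carries a double bond to O8 and, as its third neighbour, a benzene ring. That ring bears a cyano group in the meta position to C5. Where are the charges? As drawn, N7 carries a formal plus charge and N4 a formal minus charge, and the molecule as a whole is neutral. You are looking at one molecule with no partner: C1 and O8, the two ends of the new bond, belong to the same chain.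

What happens to the bonds already present in that chain? Three of them change their order. C1-N7 drops from a triple bond to a double bond. N4-C5 rises to a double bond. C5-O8 drops to a single bond. The bond between the two nitrogens is drawn single on both sides, and the methyl group, the benzene ring and the cyano group are drawn the same on both sides too.

And the product? It holds a new five-membered ring, in which O8 links C1 and C5 and the two nitrogens stand side by side. C1 bears the methyl group, C5 bears the cyano-substituted benzene ring, and the formal charges are gone.

In this class one molecule passes through the saddle point; level, geometries and harmonic frequencies: B3LYP-D3(BJ)/def2-SVP; an ideal gas, 298.15 K, 1 atm; barriers count from the reactant at its lowest located minimum. From electronic to Gibbs free energy a barrier adds three changes: zero-point energy, thermal enthalpy, and entropy times minus the temperature. A correction of +1.1 kcal/mol leads from 7.3 kcal/mol in electronic energy to 8.4 kcal/mol in free energy. The entropy term alone comes to +2.2 kcal/mol: a single molecule keeps its translation and nearly all its rotation on the way to the saddle point. 97 reactions of the class are counted: their median correction is +0.8 kcal/mol, and four of five run from +0.4 kcal/mol to +1.4 kcal/mol; here it lies inside that range. A margin of 0.6 kcal/mol around the electronic barrier plus 0.8 kcal/mol took in at least four in five of these reactions: keep it for a further reaction. This reaction's own sum, 8.1 kcal/mol, misses the computed 8.4 kcal/mol by 0.3 kcal/mol: inside the margin.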